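`C/[N+:5]([CH2-:7])=[CH:8]/[C:9](C)=O.COB(OC)[C:2]#[CH:3]`

Student: If the methoxy group on the alkyne is replaced by a dimethoxyboryl group, what changes in the cycloaddition?

Tutor: Begin with what stays the same. Both reactions start from one and the same partner, `C/[N+:5]([CH2-:7])=[CH:8]/[C:9](C)=O`, with its methylene end C7 on N5 and its carbon C8 carrying the carbonyl group. Both reactions form the same two bonds, C8-C3 and C7-C2, and C3-C2, drawn triple in the alkyne, stands double in the product, while N5-C8 drops from double to single. The dimethoxyboryl case is drawn in full as `C/[N+:5]([CH2-:7])=[CH:8]/[C:9](C)=O.COB(OC)[C:2]#[CH:3]>>COB(OC)[C:2]1=[CH:3][C@@H:8]([C:9](C)=O)[N:5](C)[CH2:7]1`. A five-membered ring closes in the product of each reaction.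

What differs is one group. The methoxy member uses `CO[C:2]#[CH:3]` and the dimethoxyboryl member uses `COB(OC)[C:2]#[CH:3]`. The group sits directly on C2, an atom that takes on a new bond, and C3 stands at the other end of the triple bond. That leaves some open questions. What happens to the barrier? Does the change show only at C2, or at the other reacting atoms too? How far have the new bonds come in each member?

Take the barrier now. Throughout, energies are given in electronic energy at ωB97M-V/def2-TZVP//B3LYP-D3(BJ)/def2-SVP in the gas phase and a barrier is counted from the separated molecules, unless something else is named. In the calculation, going from the methoxy member to the dimethoxyboryl member lowers the barrier in electronic energy above the separated molecules at ωB97M-V/def2-TZVP//B3LYP-D3(BJ)/def2-SVP in the gas phase by 4.5 kcal/mol, from 5.7 kcal/mol to 1.2 kcal/mol.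

Next, look inside each transition state, where bond orders are Wiberg bond orders in the IAO basis and charges are IAO charges, at B3LYP-D3(BJ)/def2-SVP. Start with C7-C2, the new bond on the atom that carries the group. At one end of it, the charge on C2 at the transition state of the methoxy member, 0.12 e, is more positive than that at the transition state of the dimethoxyboryl member, -0.19 e, and at the other, the charge on C7 at the transition state of the dimethoxyboryl member, -0.18 e, is more positive than that at the transition state of the methoxy member, -0.21 e. Then comes C8-C3. At its alkyne end, the charge on C3 at the transition state of the methoxy member, -0.35 e, is more negative than that at the transition state of the dimethoxyboryl member, -0.21 e, and at its other end, the charge on C8 at the transition state of the dimethoxyboryl member, -0.15 e, is more positive than that at the transition state of the methoxy member, -0.19 e.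

How far have the two bonds come? Here the mean share of their change in bond order that the two forming bonds have made at the transition state of the methoxy member, 21%, is smaller than that at the transition state of the dimethoxyboryl member, 29%, and the transition state is early in both members. As for how evenly they change, the synchronicity at the transition state of the dimethoxyboryl member, 0.83, is larger than that at the transition state of the methoxy member, 0.77. At the end of the step, the reaction energy in electronic energy between the separate, relaxed molecules of the two sides at ωB97M-V/def2-TZVP//B3LYP-D3(BJ)/def2-SVP in the gas phase for the dimethoxyboryl member, -66.0 kcal/mol, is higher than that for the methoxy member, -82.5 kcal/mol.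

Which charge goes with the lower barrier in this pair?

In this pair the lower barrier in electronic energy above the separated molecules at ωB97M-V/def2-TZVP//B3LYP-D3(BJ)/def2-SVP in the gas phase goes with the less negative charge on C3 at the transition state.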